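`C[C:6](=[O:8])[CH:9](N)[C:1](C)=O`

C1-O8 has to be made and C9-C1 has to be broken on the way across `C[C:6](=[O:8])[CH:9](N)[C:1](C)=O>>C/[C:6]([O:8][C:1](C)=O)=[CH:9]\N`. What is called its class here: steps of two public data sets, computed anew, whose bonds form, break and change in order between the same elements and in the same pattern as this one's.

What is the reactant? It is a single neutral molecule, a diketone with an amino group on the carbon between its two carbonyl groups. That carbon is C9: it bears the amino group and one hydrogen, and it is joined to both C1 and C6. C1 carries a methyl group and its own carbonyl oxygen. C6 carries a methyl group and O8, the oxygen of the second carbonyl group.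

Which other bonds change as drawn? Two bonds at C6 do. C9-C6 rises to a double bond, and C6-O8 drops to a single bond.

What stays in place? The amino group and the hydrogen stay on C9, and each methyl group stays on its carbon. The carbonyl oxygen on C1 remains double-bonded to C1. No hydrogen changes its partner, and neither side carries a formal charge.

Which atoms take part in the ring at the saddle point? The reacting atoms C1, C9, C6 and O8 form a ring of four atoms there. Neither drawn molecule contains a ring.

What is new in the product? It is an open-chain enol ester. The acetyl group built on C1 now stands on O8, and the amino group now sits on a carbon of a carbon-carbon double bond.

Barriers from the minimum at the reactant end of the path, in electronic energy, in the gas phase, on geometries optimised at B3LYP-D3(BJ)/def2-SVP.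

This step's barrier reads 55.0 kcal/mol at M06-2X/def2-TZVP and 54.4 kcal/mol at ωB97M-V/def2-TZVP, a move by -0.6 kcal/mol.

Its class, 241 steps computed alike, has a median of -0.4 kcal/mol for that change, with eight of ten from -1.3 kcal/mol to +0.7 kcal/mol: this step lies inside that span.

A small median move, -0.4 kcal/mol: what counts on a next step of this class computed alike is the allowance, 1.1 kcal/mol around the barrier at M06-2X/def2-TZVP with the median added: it held in eight of ten or more of these steps.

On this step itself 55.0 kcal/mol with the median added gives 54.6 kcal/mol, 0.2 kcal/mol from the 54.4 kcal/mol at ωB97M-V/def2-TZVP: within that allowance; with nothing added the two barriers lie 0.6 kcal/mol apart; this step is itself among the 241 steps counted.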